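`CNC(=O)/[CH:8]=[CH:3]/[CH2:9][O:1][C:2](N(C)C)=[CH2:7]`

I start with the ring at the saddle point: six atoms, O1, C2, C7, C8, C3 and C9, in the step `CNC(=O)/[CH:8]=[CH:3]/[CH2:9][O:1][C:2](N(C)C)=[CH2:7]>>CNC(=O)[C@@H:8]([CH2:7][C:2](N(C)C)=[O:1])[CH:3]=[CH2:9]`.

The step drawn here, read from left to right, is a Claisen-type [3,3]-sigmatropic rearrangement of an allyl vinyl or allyl aryl ether, sulfide or amine.

Now I read the structures. C2 carries O1, the dimethylamino group and the methylene end C7. O1 is tied to C9, C9 to C3, and C3 is double-bonded to C8, which bears the amide group. So C7 and C8 are the two ends that can meet. C7-C8 forms. O1-C9 breaks. C2-O1 rises to a double bond and C7-C2 drops to a single bond. C9-C3 rises to a double bond and C3-C8 drops to a single bond. That gives me the product, `[CH2:9]=[CH:3][C@H:8]([CH2:7][C:2](=[O:1])N(C)C)C(=O)NC`, with a new vinyl end and an amide carbonyl at C2.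

The saddle point and the minima on both sides were optimised at B3LYP-D3(BJ)/def2-SVP. Every other level is a single point on those structures. I have three questions. How high is the barrier at the geometry's own level? What does each other level give? How far does each stand from the first number?

One convention comes before any energy: unless something else is named, an energy here is an electronic energy at B3LYP-D3(BJ)/def2-SVP in the gas phase and a barrier is counted from the reactant at its lowest located minimum. This step's numbers are for its boat transition state.

I begin at home and find a 20.2 kcal/mol barrier at B3LYP-D3(BJ)/def2-SVP in the gas phase, in electronic energy, above the reactant at its lowest located minimum. A change of basis set gives a 19.0 kcal/mol barrier at B3LYP-D3(BJ)/6-31G(d)//B3LYP-D3(BJ)/def2-SVP in the gas phase, in electronic energy, above the reactant at its lowest located minimum. Another basis set gives a 20.3 kcal/mol barrier at B3LYP-D3(BJ)/def2-TZVP//B3LYP-D3(BJ)/def2-SVP in the gas phase, in electronic energy, above the reactant at its lowest located minimum. Now I change the name of the level, and the calculation has a 28.9 kcal/mol barrier at M06-2X/def2-TZVP//B3LYP-D3(BJ)/def2-SVP in the gas phase, in electronic energy, above the reactant at its lowest located minimum. The last family comes in two basis sets. One brings a 27.4 kcal/mol barrier at ωB97X-D/def2-SVP//B3LYP-D3(BJ)/def2-SVP in the gas phase, in electronic energy, above the reactant at its lowest located minimum. The other brings a 27.7 kcal/mol barrier at ωB97X-D/def2-TZVP//B3LYP-D3(BJ)/def2-SVP in the gas phase, in electronic energy, above the reactant at its lowest located minimum.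

Now the product end of the path, in the same order. At home I have a -33.4 kcal/mol reaction energy at B3LYP-D3(BJ)/def2-SVP in the gas phase, in electronic energy, between the reactant and the product, each at its lowest located minimum. Next stands a -34.4 kcal/mol reaction energy at B3LYP-D3(BJ)/6-31G(d)//B3LYP-D3(BJ)/def2-SVP in the gas phase, in electronic energy, between the reactant and the product, each at its lowest located minimum. Then comes a -32.3 kcal/mol reaction energy at B3LYP-D3(BJ)/def2-TZVP//B3LYP-D3(BJ)/def2-SVP in the gas phase, in electronic energy, between the reactant and the product, each at its lowest located minimum. I write down a -30.5 kcal/mol reaction energy at M06-2X/def2-TZVP//B3LYP-D3(BJ)/def2-SVP in the gas phase, in electronic energy, between the reactant and the product, each at its lowest located minimum. The next entry is a -35.5 kcal/mol reaction energy at ωB97X-D/def2-SVP//B3LYP-D3(BJ)/def2-SVP in the gas phase, in electronic energy, between the reactant and the product, each at its lowest located minimum. I close this list with a -34.0 kcal/mol reaction energy at ωB97X-D/def2-TZVP//B3LYP-D3(BJ)/def2-SVP in the gas phase, in electronic energy, between the reactant and the product, each at its lowest located minimum.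

That leaves the third question, and I go through the barriers once again, level by level.

Set against B3LYP-D3(BJ)/def2-SVP, B3LYP-D3(BJ)/6-31G(d)//B3LYP-D3(BJ)/def2-SVP lowers the barrier, counted from the reactant at its lowest located minimum, by 1.2 kcal/mol; both barriers are in electronic energy in the gas phase.

On to the next basis set: set against B3LYP-D3(BJ)/def2-SVP, B3LYP-D3(BJ)/def2-TZVP//B3LYP-D3(BJ)/def2-SVP moves the barrier, counted from the reactant at its lowest located minimum, by 0.1 kcal/mol: the two values count as about the same; both barriers are in electronic energy in the gas phase.

I move to the next name: set against B3LYP-D3(BJ)/def2-SVP, M06-2X/def2-TZVP//B3LYP-D3(BJ)/def2-SVP raises the barrier, counted from the reactant at its lowest located minimum, by 8.7 kcal/mol; both barriers are in electronic energy in the gas phase.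

Two remain. Set against B3LYP-D3(BJ)/def2-SVP, ωB97X-D/def2-SVP//B3LYP-D3(BJ)/def2-SVP raises the barrier, counted from the reactant at its lowest located minimum, by 7.2 kcal/mol; both barriers are in electronic energy in the gas phase.

And the final one: set against B3LYP-D3(BJ)/def2-SVP, ωB97X-D/def2-TZVP//B3LYP-D3(BJ)/def2-SVP raises the barrier, counted from the reactant at its lowest located minimum, by 7.5 kcal/mol; both barriers are in electronic energy in the gas phase.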